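Exam question: what does "the barrier" of this step amount to, and how many values can one saddle point carry?

In the step `C[C:1](=[O:8])[O:2][CH2:6][CH2:7]F>>C[C:1]([OH:8])=[O:2].F[CH:7]=[CH2:6]`, the ester carbon C1 carries a methyl group, the carbonyl oxygen O8 and the ester oxygen O2. O2 is bonded to the methylene carbon C6. Next to C6 stands C7, which bears the fluorine and the hydrogen H7. As drawn, from left to right, this step is an ester pyrolysis (syn elimination of an acid from a carboxylic or carbonic ester). Reading the two sides against each other, H7-O8 forms, and H7-C7 and C6-O2 break. C1-O8 drops to a single bond. O2-C1 rises to a double bond, and C7-C6 rises to a double bond. In the products the fluorine stays on C7 and the methyl group stays on C1. In the transition state the reacting atoms form a ring of six atoms: H7, O8, C1, O2, C6 and C7.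

Two questions are open. How high does this saddle point stand above the reactant? And when the geometries stay as they are and only the level of theory changes, what happens to that figure?

A figure needs its convention: unless something else is named, an energy here is an electronic energy at ωB97M-V/def2-TZVP on geometries from B3LYP-D3(BJ)/def2-SVP in the gas phase, and a barrier is counted from the reactant at its lowest located minimum. This step has a 56.2 kcal/mol barrier in electronic energy above the reactant at its lowest located minimum at ωB97M-V/def2-TZVP//B3LYP-D3(BJ)/def2-SVP in the gas phase.

Now the second question, with five levels side by side. On the geometries optimised at B3LYP-D3(BJ)/def2-SVP, the saddle point's and those of the minima on both sides, the barrier in electronic energy above the reactant at its lowest located minimum in the gas phase comes to 51.9 kcal/mol at B3LYP-D3(BJ)/def2-SVP, 55.0 kcal/mol at B3LYP-D3(BJ)/6-31G(d), 59.0 kcal/mol at M06-2X/6-311+G(d,p), 57.0 kcal/mol at ωB97X-D/def2-SVP and 56.2 kcal/mol at ωB97M-V/def2-TZVP. Next come the shifts against the level that supplied the geometries. Among them, going from B3LYP-D3(BJ)/def2-SVP to B3LYP-D3(BJ)/6-31G(d)//B3LYP-D3(BJ)/def2-SVP, in electronic energy in the gas phase, raises the barrier, counted from the reactant at its lowest located minimum, by 3.1 kcal/mol. Next, going from B3LYP-D3(BJ)/def2-SVP to ωB97X-D/def2-SVP//B3LYP-D3(BJ)/def2-SVP, in electronic energy in the gas phase, raises the barrier, counted from the reactant at its lowest located minimum, by 5.1 kcal/mol. Finally, going from B3LYP-D3(BJ)/def2-SVP to M06-2X/6-311+G(d,p)//B3LYP-D3(BJ)/def2-SVP, in electronic energy in the gas phase, raises the barrier, counted from the reactant at its lowest located minimum, by 7.1 kcal/mol.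

The last matter is where the step leads: from `CC(=O)OCCF` to `CC(=O)O` and `C=CF`. The step has a reaction energy of 12.0 kcal/mol in electronic energy between the minima at the two ends of the path at B3LYP-D3(BJ)/def2-SVP in the gas phase. It also has a reaction energy of 12.2 kcal/mol in electronic energy between the minima at the two ends of the path at ωB97M-V/def2-TZVP//B3LYP-D3(BJ)/def2-SVP in the gas phase.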